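Reading the drawing first: `C[C:7](=O)[O:1]/[CH:8]=[N:4]/C1CCCC1>>C[C:7](=O)[N:4](C1CCCC1)[CH:8]=[O:1]`. On the left, O1 is joined to the acetyl group through C7 and also to C8, a carbon with one hydrogen. C8 is double-bonded to N4, and N4 carries the cyclopentyl ring, five carbons in all. On the right, N4 bears three groups: the cyclopentyl ring, the acetyl group through C7 and the formyl carbon C8, which is now double-bonded to O1.

As drawn, from left to right, this step is a Mumm rearrangement.

N4-C7 forms and O1-C7 breaks. C8-O1 rises to a double bond and C8-N4 drops to a single bond.

What would one expect from the structures alone? The forecaster pictured N4 swinging toward C7 with O1 still attached. It pictured C7 passing through a tetrahedral-like arrangement. It reasoned that a link through only C8 and O1 would make the approach geometrically demanding. The forecaster argued, mistakenly, that the conjugation of O1 with C8 would have to be sacrificed on the way; what is lost is the ester conjugation of O1 with the carbonyl at C7. It expected the cyclopentyl group to ease the climb slightly by making N4 more nucleophilic.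

The forecaster expected the step to run downhill overall. It reasoned that sharing the nitrogen lone pair between two carbonyl groups would be worth more than what the imidate offered. It argued that a formyl carbonyl would be more stable than the carbon-nitrogen double bond at C8. The forecaster assumed that cross-conjugation and the loss of the ester would offset part of that gain.

Now the calculation. What follows is electronic energy at ωB97M-V/def2-TZVP on geometries from B3LYP-D3(BJ)/def2-SVP in the gas phase wherever nothing else is named, with each barrier counted from the reactant at its lowest located minimum. The saddle point stands at a barrier in electronic energy above the reactant at its lowest located minimum at ωB97M-V/def2-TZVP//B3LYP-D3(BJ)/def2-SVP in the gas phase that comes to 25.4 kcal/mol. The blind forecast of 30.0 kcal/mol for the barrier in electronic energy above the reactant at its lowest located minimum at ωB97M-V/def2-TZVP//B3LYP-D3(BJ)/def2-SVP in the gas phase was 4.6 kcal/mol too high.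

The path also has a starting point of its own. From there the calculation has a barrier in electronic energy above the minimum at the reactant end of the path at ωB97M-V/def2-TZVP//B3LYP-D3(BJ)/def2-SVP in the gas phase that comes to 21.1 kcal/mol.

Next, the same geometries under other levels. On the geometries optimised at B3LYP-D3(BJ)/def2-SVP, the saddle point's and those of the minima on both sides, the barrier in electronic energy above the reactant at its lowest located minimum in the gas phase comes to 23.4 kcal/mol at B3LYP-D3(BJ)/def2-SVP, 26.0 kcal/mol at B3LYP/6-31G(d), 27.3 kcal/mol at M06-2X/6-311+G(d,p), 28.7 kcal/mol at M06-2X/6-31G(d) and 25.4 kcal/mol at ωB97M-V/def2-TZVP. Taking these one at a time, set against B3LYP-D3(BJ)/def2-SVP, B3LYP/6-31G(d)//B3LYP-D3(BJ)/def2-SVP raises the barrier, counted from the reactant at its lowest located minimum, by 2.6 kcal/mol, both in electronic energy in the gas phase. Next in my notes, set against B3LYP-D3(BJ)/def2-SVP, M06-2X/6-311+G(d,p)//B3LYP-D3(BJ)/def2-SVP raises the barrier, counted from the reactant at its lowest located minimum, by 3.9 kcal/mol, both in electronic energy in the gas phase. And for the third, set against B3LYP-D3(BJ)/def2-SVP, M06-2X/6-31G(d)//B3LYP-D3(BJ)/def2-SVP raises the barrier, counted from the reactant at its lowest located minimum, by 5.3 kcal/mol, both in electronic energy in the gas phase.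

Solvent comes last, with two continuum models for each solvent. Going from the gas phase to a conductor-like polarizable continuum model of acetonitrile at B3LYP-D3(BJ)/def2-SVP, in electronic energy, moves the barrier, counted from the reactant at its lowest located minimum, by 1.0 kcal/mol, which counts as about the same, and going from the gas phase to the SMD (solvation model based on density) continuum model of acetonitrile at B3LYP-D3(BJ)/def2-SVP, in electronic energy, lowers the barrier, counted from the reactant at its lowest located minimum, by 1.3 kcal/mol. The other solvent gets the same treatment: going from the gas phase to a conductor-like polarizable continuum model of toluene at B3LYP-D3(BJ)/def2-SVP, in electronic energy, moves the barrier, counted from the reactant at its lowest located minimum, by 0.4 kcal/mol, which counts as about the same, and going from the gas phase to the SMD (solvation model based on density) continuum model of toluene at B3LYP-D3(BJ)/def2-SVP, in electronic energy, lowers the barrier, counted from the reactant at its lowest located minimum, by 1.2 kcal/mol.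

Where does the step lead? The path ends with a reaction energy of -17.3 kcal/mol in electronic energy between the minima at the two ends of the path at ωB97M-V/def2-TZVP//B3LYP-D3(BJ)/def2-SVP in the gas phase. The geometry's own level gives a reaction energy of -20.0 kcal/mol in electronic energy between the minima at the two ends of the path at B3LYP-D3(BJ)/def2-SVP in the gas phase. The step also has a reaction energy of -14.1 kcal/mol in electronic energy between the separate, relaxed molecules of the two sides at ωB97M-V/def2-TZVP//B3LYP-D3(BJ)/def2-SVP in the gas phase. The blind forecast of -12.0 kcal/mol for the reaction energy in electronic energy between the separate, relaxed molecules of the two sides at ωB97M-V/def2-TZVP//B3LYP-D3(BJ)/def2-SVP in the gas phase was 2.1 kcal/mol too high.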